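`[H]/N=[C:5](\N)[N:9](C)[C:2](C)=[CH2:6]`

The bond C5-C6 has to be made and the bond N9-C5 has to be broken in the reaction `[H]/N=[C:5](\N)[N:9](C)[C:2](C)=[CH2:6]>>[H]/N=[C:5](\N)[CH2:6]/[C:2](C)=[N:9]/C`. A class here gathers steps in which the same bonds change; in this step a carbon-carbon bond forms, a carbon-nitrogen bond breaks, a carbon-nitrogen single bond becomes a double bond and a carbon-carbon double bond becomes a single bond; its fellow members are steps that start from one molecule, from two public data sets, recomputed here. Membership goes by the changing bonds and by which of them share an atom, not by what else the molecule bears; the largest member has 10 non-hydrogen atoms. The reactant is a neutral open-chain molecule built around C5, a carbon that bears three nitrogens: a doubly bonded imino nitrogen with one hydrogen, a singly bonded amino nitrogen with two hydrogens, and N9, also singly bonded. N9 carries no hydrogen; beside C5 it bears a methyl group and C2. C2 is an alkene carbon with a methyl group of its own and a double bond to C6, a terminal methylene carbon. The reacting atoms run as a chain from C5 through N9 and C2 to C6, and the two ends of this chain, C5 and C6, share no bond in the reactant. C5-C6 forms between these ends, and N9-C5 breaks. N9-C2 rises to a double bond, and C2-C6 drops to a single bond. At the saddle point the reacting atoms C5, N9, C2 and C6 form a ring of four atoms. The product is new in its carbon skeleton: C6 is a methylene link between C5 and C2, C5 bears its two remaining nitrogens and C6, and N9 is an imine nitrogen, doubly bonded to C2 and bearing its methyl group. Both barriers count from the minimum at the reactant end of the path, at B3LYP-D3(BJ)/def2-SVP, with geometries and harmonic frequencies of that level, as an ideal gas at 298.15 K and 1 atm; in this class one molecule passes through the saddle point. A Gibbs free energy of activation adds to the electronic barrier the changes in zero-point energy, thermal enthalpy and, times minus the temperature, entropy. A correction of -2.1 kcal/mol leads from this step's barrier of 63.9 kcal/mol in electronic energy to 61.8 kcal/mol in free energy. 194 of this class's steps give a median correction of -1.7 kcal/mol; their middle four fifths span -3.4 kcal/mol to -0.6 kcal/mol; the step told here lies inside that range. With 1.7 kcal/mol taken off, the electronic barrier met the barrier in free energy within 1.7 kcal/mol in at least four of five counted steps; the same serves for a further step of the class. Here: 62.2 kcal/mol with the median correction, 61.8 kcal/mol by the calculation: 0.4 kcal/mol apart, inside the margin.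

How often such an estimate holds was counted on some computed cases of the class; for further cases it may hold less often.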